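Could you walk me through `CC(C)(C)[C:9]([SiH2:5]C)=[O:1]>>CC(C)(C)[C:9][O:1][SiH2:5]C`: how high is its barrier, and what does its transition state look like?

On seeing these structures, the forecaster thought of the strong affinity of silicon for oxygen. It reasoned that this affinity would make the step thinkable at all. The step drawn here, read from left to right, is a 1,2-shift of silicon from carbon to oxygen in an acylsilane.

Let us read the drawing slowly, from left to right. On the left, C9 carries the tert-butyl group, Si5 and a double bond to O1, and Si5 carries a methyl group and two hydrogens. On the right, Si5 is bonded to O1, and C9 has two bonded neighbours, O1 and the tert-butyl carbon. So Si5-O1 forms, Si5-C9 breaks, and C9-O1 drops to a single bond.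

The forecaster reasoned that the price would be the loss of the carbonyl double bond and the creation of a divalent carbon. It concluded that the step should be uphill. It argued that an uphill step should have a transition state resembling the product, and it expected a late position. It pictured Si5 bridging C9 and O1 at the saddle point. The breaking Si5-C9 bond should be stretched considerably, but it should stay unsevered. The forming Si5-O1 bond should be close to a normal single bond, yet it should remain elongated. The forecaster reasoned that electron donation from the tert-butyl group would lower the barrier somewhat. It reasoned too that the oxygen lone pair would feed the empty orbital of the divalent carbon and keep the barrier from being extreme.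

Now we can go through the calculation, one question at a time, and we begin with geometry, leaving the energies for the end. The calculation locates a saddle point with a single imaginary frequency of 143i cm-1.

Take the breaking bond on its own. The optimised reactant has Si5-C9 at 1.95 Å at the reactant end of the path. The saddle point has Si5-C9 at 2.09 Å at the transition state, and the forecast of 2.25 Å for Si5-C9 was 0.16 Å too long.

Now take the forming bond, and this time look from the other end of the path. The optimised product has Si5-O1 at 1.74 Å at the product end of the path. The saddle point has Si5-O1 at 1.82 Å at the transition state, and the forecast of 1.95 Å for Si5-O1 was 0.13 Å too long, which counts as a hit.

Lengths are one way of looking at a bond, and electrons are another. How far have the bonds come at the saddle point? For this question, the bond orders are of Wiberg's kind, in the IAO basis and the charges are IAO charges, at B3LYP-D3(BJ)/def2-SVP. The saddle point has an Si5-O1 bond order of 0.46 at the transition state, an Si5-C9 bond order of 0.46 and a C9-O1 bond order of 1.57. Si5-O1 stands at 66% of its change in bond order, and Si5-C9 stands at 51% of its change in bond order. The two forming and breaking bonds have made 59% of their change in bond order on average, with a synchronicity of 0.88 at the transition state. The blind forecast that the transition state would be late does not hold: this is a central transition state.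

What does the motion across the saddle point look like? Si5-C9 makes up 77% of the stretching of the two forming and breaking bonds in the imaginary mode, and Si5-O1 makes up 23% of the stretching of the two forming and breaking bonds in the imaginary mode.

The charges are best read atom by atom, each one set beside its own starting value. The path goes from a charge of 0.70 e on Si5 at the reactant end of the path to a charge of 0.96 e on Si5 at the transition state. At the oxygen, it goes from a charge of -0.39 e on O1 at the reactant end of the path to a charge of -0.47 e on O1 at the transition state. At the carbon, it goes from a charge of 0.14 e on C9 at the reactant end of the path to a charge of 0.05 e on C9 at the transition state.

That leaves your first question, the height of the climb, and here we need to be clear about the scale. What follows is free energy (low modes after Grimme, 1 atm) at ωB97M-V/def2-TZVP on geometries from B3LYP-D3(BJ)/def2-SVP in the gas phase, with each barrier counted from the reactant at its lowest located minimum, wherever nothing else is named. The step comes with a reaction energy of 27.1 kcal/mol in free energy (low modes after Grimme, 1 atm) between the reactant and the product, each at its lowest located minimum at ωB97M-V/def2-TZVP//B3LYP-D3(BJ)/def2-SVP in the gas phase. For the saddle point itself, the calculation finds a barrier that comes to 29.8 kcal/mol in free energy (low modes after Grimme, 1 atm) above the reactant at its lowest located minimum at ωB97M-V/def2-TZVP//B3LYP-D3(BJ)/def2-SVP in the gas phase. The blind forecast of 29.0 kcal/mol for the barrier in free energy (low modes after Grimme, 1 atm) above the reactant at its lowest located minimum at ωB97M-V/def2-TZVP//B3LYP-D3(BJ)/def2-SVP in the gas phase was 0.8 kcal/mol too low, which counts as a hit.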